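What could the forecaster see? The structures, the bonds that change, the level, the medium and the question. No number of the calculation reached it. I start from the same place, with the step as drawn: `C[O-:4].CC[C:7](=[CH2:6])[C:3](=O)OC>>CC/[C:7]([CH2:6][O:4]C)=[C:3](/[O-])OC`.

As drawn, from left to right, this step is a conjugate addition to an unsaturated carbonyl compound.

Partner A is `C[O-:4]`, which bears O4, and partner B is `[CH2:6]=[C:7](CC)[C:3](=O)OC`, which bears C3, C6 and C7.

I read the structures before anything else. O4 carries the formal negative charge and has one methyl group on it. That methyl group comes along unchanged. In partner B, C6 is the terminal methylene carbon, double-bonded to C7. C7 bears an ethyl group and is joined to C3, the carbon of the ester group. The ethyl group stays on C7 on both sides of the arrow. One bond forms: O4-C6. No bond breaks as drawn. C6-C7 drops to a single bond. C7-C3 rises to a double bond, and the bond from C3 to the carbonyl oxygen drops to a single bond. On the product side the formal negative charge stands on the former carbonyl oxygen. I commit to that reading and go on.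

Now the forecaster's line of thought. The forecaster judged the alkoxide strongly basic and hard. It expected that oxygen to stay reactive in a polar aprotic medium. The acrylate should be a moderately good acceptor. The ester group should stabilise the developing enolate, though less well than a ketone or a nitrile would. The ethyl group on C7 should slightly destabilise the negative charge there. C6 should stay well exposed as an unsubstituted terminal carbon. The forecaster inferred a barrier above the separated molecules from what an anion adding to a neutral substrate should face.

The geometry came next in its reasoning. The forecaster pictured the new carbon-oxygen bond as still long at the transition state, and it put a figure on that length. It pictured modest pyramidalisation at C6 and little charge yet on the ester oxygen. It assumed a product of similar energy to the reactants or somewhat more stable. The forecaster concluded that the transition state would be early.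

That is all of its reasoning. I turn to the calculation, and I take the saddle point itself to begin with. The optimised structure has a single imaginary frequency of 180i cm-1. The one bond that forms is my next question. The calculation places an O4-C6 distance of 2.09 Å at the transition state.

The forecast of 2.02 Å for O4-C6 came out 0.07 Å too short, which counts as a hit.

The path ends with an O4-C6 distance of 1.47 Å at the product end of the path.

How high is the climb? Here the level is ωB97X-D/def2-TZVP//B3LYP-D3(BJ)/ma-def2-SVP (with p functions on hydrogen) in a conductor-like polarizable continuum model of dimethyl sulfoxide, energies are told in electronic energy and a barrier is measured from the separated molecules, save where something else is named; the geometries were optimised in that medium too. The step has a barrier that comes to 4.1 kcal/mol above the complex of the two partners, in electronic energy at ωB97X-D/def2-TZVP//B3LYP-D3(BJ)/ma-def2-SVP (with p functions on hydrogen) in a conductor-like polarizable continuum model of dimethyl sulfoxide. The same saddle point carries a barrier that comes to 1.2 kcal/mol above the separated molecules, in electronic energy at ωB97X-D/def2-TZVP//B3LYP-D3(BJ)/ma-def2-SVP (with p functions on hydrogen) in a conductor-like polarizable continuum model of dimethyl sulfoxide.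

The blind forecast of 12.0 kcal/mol for the barrier in electronic energy above the separated molecules at ωB97X-D/def2-TZVP//B3LYP-D3(BJ)/ma-def2-SVP (with p functions on hydrogen) in a conductor-like polarizable continuum model of dimethyl sulfoxide came out 10.8 kcal/mol too high.

And where does the step end up? Its two sides are linked by a reaction energy that comes to -12.9 kcal/mol between the separate, relaxed molecules of the two sides, in electronic energy at ωB97X-D/def2-TZVP//B3LYP-D3(BJ)/ma-def2-SVP (with p functions on hydrogen) in a conductor-like polarizable continuum model of dimethyl sulfoxide.

I want the cost for each partner now. The electronic distortion energy of partner A at B3LYP-D3(BJ)/ma-def2-SVP (with p functions on hydrogen) in a conductor-like polarizable continuum model of dimethyl sulfoxide, 0.2 kcal/mol, is smaller than that of partner B, 5.3 kcal/mol. Against that stands an electronic interaction energy of -4.7 kcal/mol between the two distorted partners at the transition state at B3LYP-D3(BJ)/ma-def2-SVP (with p functions on hydrogen) in a conductor-like polarizable continuum model of dimethyl sulfoxide.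

What about the orbitals? Partner A brings the HOMO of partner A at -4.9 eV at B3LYP-D3(BJ)/ma-def2-SVP (with p functions on hydrogen), and partner B brings the LUMO of partner B at -1.6 eV at B3LYP-D3(BJ)/ma-def2-SVP (with p functions on hydrogen). The gap from the HOMO of partner B to the LUMO of partner A at B3LYP-D3(BJ)/ma-def2-SVP (with p functions on hydrogen), 8.2 eV, is larger than the gap from the HOMO of partner A to the LUMO of partner B at B3LYP-D3(BJ)/ma-def2-SVP (with p functions on hydrogen), 3.2 eV.

Next I follow the electrons. By bond order is meant the Wiberg bond order in the IAO basis, by charge the IAO charge, at B3LYP-D3(BJ)/ma-def2-SVP (with p functions on hydrogen). Partner A has given up 0.31 e of charge at the transition state, and partner B has taken up 0.31 e of charge at the transition state. At the attacking end I find O4 with a charge of -1.01 e at the reactant end of the path and O4 with a charge of -0.76 e at the transition state. At the receiving end I find C6 with a charge of -0.26 e at the reactant end of the path and C6 with a charge of -0.15 e at the transition state.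

How far have the bonds come? The saddle point has an O4-C6 bond order of 0.33, along with a C7-C3 bond order of 1.16 and a C6-C7 bond order of 1.53. O4-C6 has made 38% of its change in bond order.

The blind forecast that the transition state would be early holds: the transition state is early.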